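`N#C[C:1]1=[CH:2][CH:3]=[CH:5]C1.C[N:7]=[O:8]`

Notes to self, straight off the drawings. The cyano group sits directly on C1, one end of the diene, and C1 carries no hydrogen. C5, the other end, carries one hydrogen. The inner carbons C2 and C3 carry one hydrogen each. A ring methylene lies next to both ends, joined to C1 and to C5. On the other partner a methyl group sits on N7, and O8 is bonded to N7 alone.

The diene is `N#C[C:1]1=[CH:2][CH:3]=[CH:5]C1`, a five-membered carbon ring with its double bonds between C1 and C2 and between C3 and C5. Its partner is nitrosomethane, `C[N:7]=[O:8]`, with a double bond between N7 and O8.

The whole change, in one step: `N#C[C:1]1=[CH:2][CH:3]=[CH:5]C1.C[N:7]=[O:8]>>C[N:7]1[C@:1]2(C#N)C[C@@H:5]([CH:3]=[CH:2]2)[O:8]1`. C1-N7 forms at the cyano-bearing end of the diene, and C5-O8 forms at the end with the hydrogen. C2-C3 rises to a double bond, while C1-C2, C3-C5 and N7-O8 each drop to a single bond. At the transition state the reacting atoms C1, C2, C3, C5, N7 and O8 form a ring of six atoms, on the exo approach.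

The product is the bicycle `C[N:7]1[C@:1]2(C#N)C[C@@H:5]([CH:3]=[CH:2]2)[O:8]1`. Its six-membered ring runs through C1, N7, O8, C5, C3 and C2, and the old ring methylene now spans C1 and C5 as a one-atom bridge. These two carbons are the bridgeheads. The cyano group stays on C1, which now has four non-hydrogen neighbours: N7, C2, the methylene and the cyano carbon. The methyl group stays on N7, which sits between C1 and O8. C5 keeps its hydrogen and is bonded to O8, C3 and the methylene. C2 and C3 keep their hydrogens and hold the one remaining ring double bond.

This reaction's class has a card, which rests on 54 reactions of our own computing; each is, as drawn, a hetero-Diels-Alder reaction of a diene with a heterodienophile, and has a path that joins its two ends; all of them are computed here along the path that takes the exo approach, form pairings other than those of a cyclopentadiene, a furan, butadiene or a 1-substituted open-chain diene with an aliphatic aldehyde, and have 7 to 10 non-hydrogen atoms in all. The level is ωB97M-V/def2-TZVP//B3LYP-D3(BJ)/def2-SVP in the gas phase, the energies are electronic, and a barrier counts from the separated molecules. The card's barriers have a median of 22.3 kcal/mol; eight of ten lie between 19.9 kcal/mol and 29.4 kcal/mol. Tried on its own members, each left out in turn, the median of the others misses the calculated barrier by 2.8 kcal/mol on the mean; 52% of these estimates lie within two kcal/mol. For this reaction the estimate, the median of the other members, is 22.3 kcal/mol. Its calculated barrier is 23.1 kcal/mol. Among the card's barriers this one lies inside the span that holds eight of ten. The estimate came out 0.8 kcal/mol too low, a miss smaller than the card's mean error of 2.8 kcal/mol. At the saddle point, C1-N7: between 1.74 Å and 2.08 Å in eight of ten of the card's reactions, 1.95 Å by the card's estimate, 1.83 Å in the calculation; C5-O8: between 2.00 Å and 2.30 Å in eight of ten of the card's reactions, 2.19 Å by the card's estimate, 2.12 Å in the calculation. As judged by how far its bonds have changed, the saddle point is central.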